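`O=[C:7]=[CH:1]Br.CC(C)[CH:9]=[O:3]`

Two bonds have to be made and two double bonds have to become single bonds. C1-C9 forms between the bromine-bearing carbon of bromoketene and the carbonyl carbon of isobutyraldehyde. C7-O3 forms between the central ketene carbon and the aldehyde oxygen. C1-C7 drops to a single bond, and C9-O3 drops to a single bond. The whole change is written `O=[C:7]=[CH:1]Br.CC(C)[CH:9]=[O:3]>>CC(C)[C@@H:9]1[C@@H:1](Br)[C:7](=O)[O:3]1`.

The ketene partner is `O=[C:7]=[CH:1]Br`. Its C7 carries no hydrogen and stands between two double bonds, one to a terminal oxygen and one to C1. C1 carries one hydrogen and the bromine atom, the only substituent on the ketene.

The aldehyde partner is `CC(C)[CH:9]=[O:3]`. Its C9 is doubly bonded to O3 and also carries one hydrogen and an isopropyl group, whose branching carbon is attached directly to C9. Neither reactant contains a ring or a stereocentre.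

The product, `CC(C)[C@@H:9]1[C@@H:1](Br)[C:7](=O)[O:3]1`, is a lactone with a four-membered ring. Its ring runs from C7 through O3 to C9, on to C1 and back to C7. The terminal oxygen of the ketene stays on C7 as the carbonyl oxygen of the lactone, and O3 becomes the ring oxygen. C1 still carries its hydrogen and the bromine atom, and now stands between C7 and C9. C9 still carries its hydrogen and the isopropyl group, and now stands between C1 and O3. The bromine atom and the isopropyl group therefore sit on neighbouring ring carbons. C1 and C9 are both stereocentres in the product as drawn, each with its configuration specified. All atoms of both reactants appear in the product, and every substituent stays on the atom that carried it.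

30 reactions that we have computed ourselves make up a card of this reaction's class: each, as drawn, a [2+2] cycloaddition of a ketene with a carbonyl compound to a beta-lactone, each with a path that joins its two ends; all of them pair a monosubstituted ketene with an aliphatic aldehyde, and have 7 to 9 non-hydrogen atoms in all. Energies are electronic energies at ωB97M-V/def2-TZVP//B3LYP-D3(BJ)/def2-SVP in the gas phase; a barrier counts from the separated molecules. The card's barriers have a median of 18.2 kcal/mol; eight of ten lie between 11.7 kcal/mol and 23.1 kcal/mol. Tried on its own members, each left out in turn, the median of the others misses the calculated barrier by 3.0 kcal/mol on the mean; 50% of these estimates lie within two kcal/mol. Made without this reaction, the estimate is 18.3 kcal/mol. Computed for this reaction itself, the barrier is 17.7 kcal/mol. This barrier lies inside the span in which eight of ten of the card's barriers lie. The estimate is 0.6 kcal/mol too high; this miss is smaller than the card's mean error, 3.0 kcal/mol. At the saddle point, for C1-C9 eight of ten of the card's reactions have 2.32 Å to 2.46 Å, the card estimates 2.40 Å, and the calculation gives 2.39 Å; for C7-O3 eight of ten of the card's reactions have 1.59 Å to 1.80 Å, the card estimates 1.75 Å, and the calculation gives 1.72 Å. The saddle point is early, judged by how far the bond changes have come.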